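All the forecaster could see was the two pairs of drawn structures and which bonds change; no energy and no geometry were on view. The reactants are `C[C:5](=O)[OH:8]` and `C=[C:1](C)[CH:3]=O`, the products `C=[C:1](C)[C:5](C)=O` and `O=[CH:3][OH:8]`. In the reactants, C5 is the carbonyl carbon of the acid and carries the hydroxyl oxygen O8. C1 is the alkene carbon that carries a methyl group and the aldehyde carbon C3. In the products, C1 is bonded to C5, and O8 sits on C3. Two bonds form, C5-C1 and O8-C3. Two bonds break, C1-C3 and C5-O8. The four reacting atoms make a ring of four at the saddle point.

The forecaster reasoned that a four-membered exchange of this kind would have poor orbital overlap. It reasoned that a strong bond between two unsaturated carbons would have to break with no catalyst or proton relay to help, so it expected a barrier well beyond that of ordinary pericyclic steps. The forecaster thought that some relief could come from the two electrophilic carbonyl carbons, from the lone pairs on O8 bridging C5 and C3, and from the pi system at C1. The forecaster argued that the bond types would be conserved from one side to the other, so the energy change should be small and the transition state should be central. For the hydroxyl group, the forecaster pictured O8 between the two carbonyl carbons with both bonds stretched. It expected C5-O8 to be the longer of the two, because the acetyl fragment should support acylium character better than the formyl one. The forecaster thought that C3 would take firmer hold of O8.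

The RGD1 data set reports no path followed from this saddle point at a DFT level; it assigned the saddle point to this reaction with a trained classifier. The saddle point and the energies are the set's: electronic energies at B3LYP-D3/TZVP in the gas phase, each side as the set optimised it, each molecule on its own. Ours, at B3LYP-D3(BJ)/def2-SVP on the set's geometries, are the bond orders (Wiberg, IAO basis) and the IAO charges.

The geometry of the four-membered ring comes before the energies. The oxygen is found bound to its new carbon, with O8-C3 at 1.68 Å at the transition state; the forecast of 1.70 Å for O8-C3 came out 0.02 Å too long, which counts as a hit. On the side of its old carbon the optimised structure has C5-O8 at 1.81 Å, and here the forecast of 1.95 Å for C5-O8 came out 0.14 Å too long, which counts as a hit. The two carbon-carbon contacts complete the ring, with C5-C1 at 1.96 Å and C1-C3 at 1.78 Å.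

How far has each bond come? For the forming pair, C5-C1 has made 42% of its change in bond order, and O8-C3 has made 50% of its change in bond order. For the breaking pair, C1-C3 has made 43% of its change in bond order, and C5-O8 has made 61% of its change in bond order. On average the four forming and breaking bonds stand at 49% of their change in bond order. The blind forecast that the transition state would be central holds: the saddle point is central.

Now the energies. Between the two sides the calculation finds a reaction energy that comes to 1.7 kcal/mol. The way back has a 69.9 kcal/mol reverse barrier above the separate products. The forward climb comes out as a barrier of 71.6 kcal/mol above the separate reactants; the blind forecast of 85.0 kcal/mol for the barrier came out 13.4 kcal/mol too high.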